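`COC[C@H]1[C@H](C(=O)OC)[C@@H:1]2[C:2](=O)[O:9][C@H:6]1[CH:3]=[CH:7]2`

The bonds to make and break here are C1-C2 and C6-O9, as drawn in `COC[C@H]1[C@H](C(=O)OC)[C@@H:1]2[C:2](=O)[O:9][C@H:6]1[CH:3]=[CH:7]2>>O=[C:2]=[O:9].COC[C@H]1[C@H](C(=O)OC)[CH:1]=[CH:7][CH:3]=[CH:6]1`.

The step drawn here, read from left to right, is a retro-Diels-Alder loss of carbon dioxide from the bicyclic adduct of a 2-pyrone and an alkene.

The reactant is a bicyclic lactone with C1 and C6 as its bridgeheads, each bearing one hydrogen. Three bridges of two atoms each link these bridgeheads. The first is the alkene, with C7 attached to C1 and C3 attached to C6. The second is the lactone bridge, with the carbonyl carbon C2 on C1 and the ring oxygen O9 on C6. C2 carries a doubly bonded oxygen besides O9. The third bridge is a pair of saturated carbons: the one on C1 carries a methyl ester group, and the one on C6 carries a methoxymethyl group. The ring that runs through C2, O9 and the alkene bridge has six atoms, and so does the ring that runs through C2, O9 and the saturated bridge.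

C1-C2 breaks, which takes the carbonyl carbon off C1. C6-O9 breaks, which takes the ring oxygen off C6. The lactone bridge leaves as a separate molecule of carbon dioxide, in which O9-C2 rises to a double bond. The carbon ring left behind is a cyclohexadiene: C1-C7 rises to a double bond, C3-C6 rises to a double bond, and C7-C3 drops to a single bond. C1 and C6 are now alkene carbons, each with one hydrogen.

Barriers from the reactant at its lowest located minimum, in electronic energy, in the gas phase, on geometries optimised at B3LYP-D3(BJ)/def2-SVP.

-2.4 kcal/mol: by so much this step's barrier moves from B3LYP-D3(BJ)/def2-SVP, 32.3 kcal/mol, to B3LYP-D3(BJ)/def2-TZVP, 29.9 kcal/mol.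

Over 244 steps of the class, computed alike, that change has a median of -2.4 kcal/mol; its middle eight tenths run from -3.0 kcal/mol to -1.9 kcal/mol: this step lies inside that span.

In eight of ten or more of these steps the class's median, added to the barrier at B3LYP-D3(BJ)/def2-SVP, gave the barrier at B3LYP-D3(BJ)/def2-TZVP to within 0.6 kcal/mol: on a next step of the class computed alike allow for that much.

With nothing added this step's barriers at B3LYP-D3(BJ)/def2-SVP and at B3LYP-D3(BJ)/def2-TZVP lie 2.4 kcal/mol apart; the class's median added gives a sum of 29.9 kcal/mol, 0.0 kcal/mol away: within the allowance.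

This step is itself among the 244 steps counted. This step's barrier is better taken from ωB97M-V/def2-TZVP, which on the same geometries gives 39.6 kcal/mol.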